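The forecaster could see the structures, the bonds that change, the level and the medium. It could see no number of the calculation. I start from the same drawing: `COC(=O)c1cccc(-[n:7]2[n:3][c:1](C)[o:9][c:2]2=O)c1>>COC(=O)c1cccc([N-:7][N+:3]#[C:1]C)c1.O=[C:2]=[O:9]`.

The step drawn here, read from left to right, is a loss of carbon dioxide from a 1,3,4-oxadiazol-2(3H)-one to a nitrile imine.

I read the left side. The ring has five atoms: N7, N3, C1, O9 and C2. C1 carries the methyl group. C2 carries the carbonyl oxygen. N7 carries the aryl ring, and the ester group stands meta on that ring. Now I read the right side. Two bonds break: C1-O9 and N7-C2. No bond forms. C1 starts out bonded to N3, O9 and the methyl carbon. It ends up bonded to N3 and the methyl carbon, and the bond to N3 is drawn triple. C2 starts out bonded to N7, O9 and the carbonyl oxygen. It ends up bonded to its two oxygens, and that unit is carbon dioxide. N3 stays joined to N7. The open chain that remains has a formal plus charge on N3 and a formal minus charge on N7. That settles the bookkeeping.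

Now I follow the forecaster. It reasoned that the main cost would lie in creating a high-energy dipole from the ring. The forecaster expected a barrier above typical pericyclic values and below simple homolysis. It judged that the ester group and the methyl group would change that picture only a little. Then it turned to the two breaking bonds. The forecaster thought C1-O9 would be the weaker and more polarized bond. It reasoned that oxygen would leave as part of carbon dioxide and that C1 would gain triple-bond character toward N3. It expected C1-O9 to be the more stretched of the two at the transition state. The forecaster assumed that N7-C2 would keep its conjugation with the nitrogen lone pair for longer. It pictured carbon dioxide as still bent and the triple bond as still unfinished at the transition state. It concluded that the transition state would be central, midway between reactant and products.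

That makes four claims to test, and I take them one at a time. I fix the reference before any energy. Energies are given in free energy (harmonic, 1 M) at ωB97M-V/def2-TZVP//B3LYP-D3(BJ)/def2-SVP in the gas phase, unless something else is named, and a barrier is counted from the reactant at its lowest located minimum.

I begin with the two ends of the step. The step has a reaction energy of 33.4 kcal/mol in free energy (harmonic, 1 M) between the separate, relaxed molecules of the two sides at ωB97M-V/def2-TZVP//B3LYP-D3(BJ)/def2-SVP in the gas phase.

Now the height of the path. The calculation puts a barrier in free energy (harmonic, 1 M) above the reactant at its lowest located minimum at ωB97M-V/def2-TZVP//B3LYP-D3(BJ)/def2-SVP in the gas phase that comes to 53.4 kcal/mol on this step. The blind forecast of 39.0 kcal/mol for the barrier in free energy (harmonic, 1 M) above the reactant at its lowest located minimum at ωB97M-V/def2-TZVP//B3LYP-D3(BJ)/def2-SVP in the gas phase was 14.4 kcal/mol too low.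

Next I want the shape of the path. Along the path the bonds change in one stage. The transition state has a single imaginary frequency of 346i cm-1. I look at what that mode moves. C1-O9 makes up 65% of the stretching of the two breaking bonds in the imaginary mode, and N7-C2 makes up 35% of the stretching of the two breaking bonds in the imaginary mode.

Now the lengths, one bond at a time. I begin with the carbon-oxygen bond of the ring. The reactant has C1-O9 at 1.36 Å at the reactant end of the path. The transition state has C1-O9 at 2.30 Å at the transition state. The forecast of 1.95 Å for C1-O9 was 0.35 Å too short.

I move to the nitrogen-carbon bond. Its starting point is N7-C2 at 1.38 Å at the reactant end of the path. At the saddle point the structure shows N7-C2 at 1.76 Å at the transition state. The forecast of 1.75 Å for N7-C2 was 0.01 Å too short, which counts as a hit.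

Lengths done. I turn to the electrons. Bond orders are Wiberg bond orders in the IAO basis and charges are IAO charges, at B3LYP-D3(BJ)/def2-SVP.

I take the charges in pairs, one atom at a time. The oxygen in the ring starts with -0.30 e on O9 at the reactant end of the path and stands at -0.49 e on O9 at the transition state. The aryl-bearing nitrogen starts with -0.05 e on N7 at the reactant end of the path and stands at -0.15 e on N7 at the transition state. The methyl-bearing carbon starts with 0.32 e on C1 at the reactant end of the path and stands at 0.25 e on C1 at the transition state. The carbonyl carbon starts with 0.54 e on C2 at the reactant end of the path and stands at 0.59 e on C2 at the transition state.

Now the bonds that stay. I go through C1-N3, C2-O9 and N3-N7. The transition state has a bond order of 2.24 for C1-N3, a bond order of 1.60 for C2-O9 and a bond order of 1.24 for N3-N7.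

Last come the two breaking bonds. The bond order of N7-C2 at the transition state, 0.54, is larger than that of C1-O9, 0.15. C1-O9 has covered 86% of the way to its product bond order at the transition state, and N7-C2 has covered 53% of the way to its product bond order. The pair has a synchronicity of 0.76 at the transition state. The two breaking bonds have made 70% of their change in bond order on average at the transition state. The blind forecast that the transition state would be central does not hold: this is a late transition state.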